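`CC[C:2]#[N+:9][CH2-:8].[CH2:7]=[O:1]`

An ethyl group on C2, two hydrogens on C8, two hydrogens on C7, and nothing on O1 except its double bond: that is the substitution around the reacting atoms in `CC[C:2]#[N+:9][CH2-:8].[CH2:7]=[O:1]>>CC[C:2]1=[N:9][CH2:8][O:1][CH2:7]1`. Left partner first. C8, N9 and C2 make a three-atom chain, with the formal minus charge on C8, the formal plus charge on N9 and a triple bond from N9 to C2. The ethyl group is the only carbon substituent on that chain. The right partner is a plain carbon-oxygen double bond, C7 to O1, with no carbon substituent at either end.

As drawn, from left to right, this step is a 1,3-dipolar cycloaddition of a nitrile ylide to a carbonyl group.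

C2 and C8 are the two ends of the chain, and C7 and O1 are the two ends of the double bond. Each chain end pairs with one end of the double bond: C2-C7 forms, C8-O1 forms. C7-O1 drops to a single bond, and the triple bond at N9 is drawn as a double bond on the right. The formal charges of the left partner are gone on the right side.

The right side, `CC[C:2]1=[N:9][CH2:8][O:1][CH2:7]1`, is a five-membered ring with one nitrogen and one oxygen in it. Going round it by label: C2, N9, C8, O1, C7, back to C2. O1 now sits between two carbons, C7 and C8, and N9 sits between C2 and C8. C7 and C8 are both methylene carbons of the ring, and the ethyl group stays on C2.

Now the path, from the reactant end. For these notes, energies are given in electronic energy at B3LYP-D3(BJ)/def2-SVP in the gas phase, unless something else is named, and a barrier is counted from the complex of the two partners. By bond order is meant the Wiberg bond order in the IAO basis.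

The atoms to watch are C2 and C7 on one side, C8 and O1 on the other. In the calculation, 2% into the stretch of the path in which the bonds change, the electronic energy at B3LYP-D3(BJ)/def2-SVP in the gas phase stands at 0.6 kcal/mol above the complex of the two partners; C2-C7 is 2.45 Å long (bond order 0.17), C8-O1 is 2.81 Å long (0.06).

Where does the transition state lie? The transition state comes at 31% of the stretch of the path in which the bonds change. Judged by how far the bond changes have come, the transition state is early. The path has a single stage.

How high is the barrier? The climb comes out as a 1.7 kcal/mol barrier in electronic energy above the complex of the two partners at B3LYP-D3(BJ)/def2-SVP in the gas phase. Beside it stands a 2.2 kcal/mol barrier in electronic energy above the complex of the two partners at ωB97M-V/def2-TZVP//B3LYP-D3(BJ)/def2-SVP in the gas phase.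

What do C2-C7 and C8-O1 look like at the saddle point? 31% into the stretch of the path in which the bonds change, the electronic energy at B3LYP-D3(BJ)/def2-SVP in the gas phase stands at 1.7 kcal/mol above the complex of the two partners; C2-C7 is 2.15 Å long (bond order 0.35), C8-O1 is 2.54 Å long (0.14).

Now the same two pairs again, C2 with C7 and C8 with O1, past the saddle point. Along the computed path, 98% into the stretch of the path in which the bonds change, the electronic energy at B3LYP-D3(BJ)/def2-SVP in the gas phase stands at 46.5 kcal/mol below the complex of the two partners; C2-C7 is 1.55 Å long (bond order 0.97), C8-O1 is 1.61 Å long (0.84).

The point at 98% of that stretch is not the path's end: its energy stands 8.3 kcal/mol above the minimum at the product end of the path. The step has a reaction energy in electronic energy between the minima at the two ends of the path at B3LYP-D3(BJ)/def2-SVP in the gas phase that comes to -54.8 kcal/mol. For steps of this kind the more reliable ωB97M-V/def2-TZVP puts the reaction energy about 7 kcal/mol lower than B3LYP-D3(BJ)/def2-SVP does, which would make it about -62 kcal/mol for this step.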